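`Fc1ccc([N:8]=[N+:7]=[N-:5])cc1.COC(=O)[CH:9]=[CH2:2]`

The ring in which the bonds change has five atoms: N8, N7 and N5 of the azide, C2 and C9 of the alkene. The reaction as drawn puts them in place: `Fc1ccc([N:8]=[N+:7]=[N-:5])cc1.COC(=O)[CH:9]=[CH2:2]>>COC(=O)[C@@H:9]1[N:8](c2ccc(F)cc2)[N:7]=[N:5][CH2:2]1`.

The step drawn here, read from left to right, is a 1,3-dipolar cycloaddition of an azide to an alkene.

What joins what? In `[N-:5]=[N+:7]=[N:8]c1ccc(F)cc1`, N8 carries the fluorinated benzene ring and N5 stands at the open end of the chain of three nitrogens. In `[CH2:2]=[CH:9]C(=O)OC`, C9 carries the ester group and C2 is the methylene end. N8-C9 forms and N5-C2 forms. These two new bonds close the ring of `COC(=O)[C@H]1CN=NN1c1ccc(F)cc1`.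

Which of the old bonds change as drawn? C9-C2 drops to a single bond. N8-N7 drops to a single bond. In the product, N8 holds three neighbours: N7, C9 and a carbon of the benzene ring. The formal charges on N7 and N5 are gone.

That settles the structures. How high is the barrier of this one saddle point, and is it a single number? An answer needs a convention first. The level is ωB97M-V/def2-TZVP//B3LYP-D3(BJ)/def2-SVP in the gas phase, the energies are given in electronic energy and a barrier is counted from the separated molecules, unless something else is named. For the step at hand, the calculation finds a 15.3 kcal/mol barrier at ωB97M-V/def2-TZVP//B3LYP-D3(BJ)/def2-SVP in the gas phase, in electronic energy, above the separated molecules.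

What becomes of that number when the geometries are kept and only the energy evaluation changes? On the geometries optimised at B3LYP-D3(BJ)/def2-SVP, the saddle point's and those of the minima on both sides, the barrier in electronic energy above the separated molecules in the gas phase comes to 8.9 kcal/mol at B3LYP-D3(BJ)/def2-SVP, 17.3 kcal/mol at B3LYP/6-31G(d), 13.8 kcal/mol at M06-2X/6-311+G(d,p), 12.0 kcal/mol at M06-2X/6-31G(d) and 15.3 kcal/mol at ωB97M-V/def2-TZVP.

How large is each gap, counted from the level that produced the geometries? Set against B3LYP-D3(BJ)/def2-SVP, B3LYP/6-31G(d)//B3LYP-D3(BJ)/def2-SVP raises the barrier, counted from the separated molecules, by 8.4 kcal/mol; both barriers are in electronic energy in the gas phase. For the next pair, set against B3LYP-D3(BJ)/def2-SVP, M06-2X/6-311+G(d,p)//B3LYP-D3(BJ)/def2-SVP raises the barrier, counted from the separated molecules, by 4.9 kcal/mol; both barriers are in electronic energy in the gas phase. For the remaining pair, set against B3LYP-D3(BJ)/def2-SVP, M06-2X/6-31G(d)//B3LYP-D3(BJ)/def2-SVP raises the barrier, counted from the separated molecules, by 3.1 kcal/mol; both barriers are in electronic energy in the gas phase.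

Where does the step lead once the ring is closed? The step has a reaction energy of -20.7 kcal/mol at ωB97M-V/def2-TZVP//B3LYP-D3(BJ)/def2-SVP in the gas phase, in electronic energy, between the minima at the two ends of the path. It also has a reaction energy of -16.7 kcal/mol at B3LYP-D3(BJ)/def2-SVP in the gas phase, in electronic energy, between the minima at the two ends of the path.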